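Question: how high is the barrier of this step, and what becomes of that number when the kind of energy or the level of theory is changed?

Answer: the bonds to be broken and remade stand in the reaction as drawn, `CC(=O)N(C)[C:8]1=[C:9](C(F)(F)F)[C@@H:5]2CC[C@H:7]1[C:2]2=[O:6]>>CC(=O)N(C)[C:8]1=[CH:7]CC[CH:5]=[C:9]1C(F)(F)F.[C-:2]#[O+:6]`. C5-C2 and C7-C2 break, and no bond forms between atoms that were apart. C5-C9 and C8-C7 each rise to a double bond, C9-C8 drops to a single bond, and C2-O6 ends as the triple bond of carbon monoxide. The ketone carbon C2 is a one-atom bridge between C5 and C7 of a six-membered ring. C9 carries the trifluoromethyl group, and C8 carries the amide nitrogen. The product ring keeps its six members, and its diene runs over C5, C9, C8 and C7.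

As drawn, from left to right, this step is a cheletropic loss of carbon monoxide from a cyclic ketone to a diene.

How high is the saddle point of this step? Which way does each kind of energy move that number? What do other levels make of the same geometries?

The level is ωB97M-V/def2-TZVP//B3LYP-D3(BJ)/def2-SVP in the gas phase and the energies are given in electronic energy, unless something else is named; a barrier is counted from the reactant at its lowest located minimum. On that footing, the saddle point has a barrier of 40.4 kcal/mol in electronic energy above the reactant at its lowest located minimum at ωB97M-V/def2-TZVP//B3LYP-D3(BJ)/def2-SVP in the gas phase.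

Now the kinds of energy, one at a time. With zero-point energy, the saddle point has a barrier of 37.6 kcal/mol in electronic energy with zero-point energy above the reactant at its lowest located minimum at ωB97M-V/def2-TZVP//B3LYP-D3(BJ)/def2-SVP in the gas phase. Beside this stands the matching shift: going from electronic energy to electronic energy with zero-point energy at B3LYP-D3(BJ)/def2-SVP in the gas phase lowers the barrier, counted from the reactant at its lowest located minimum, by 2.8 kcal/mol.

The enthalpy of activation is the difference in enthalpy between the transition state and the reactant. For this step, the calculation arrives at a barrier of 38.1 kcal/mol in enthalpy above the reactant at its lowest located minimum at ωB97M-V/def2-TZVP//B3LYP-D3(BJ)/def2-SVP in the gas phase. The matching shift is also computed: going from electronic energy to enthalpy at B3LYP-D3(BJ)/def2-SVP in the gas phase lowers the barrier, counted from the reactant at its lowest located minimum, by 2.3 kcal/mol.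

Free energy comes next, and the harmonic treatment gives a barrier of 36.7 kcal/mol in free energy (harmonic, 1 atm) above the reactant at its lowest located minimum at ωB97M-V/def2-TZVP//B3LYP-D3(BJ)/def2-SVP in the gas phase. Its shift runs as follows: going from electronic energy to free energy (harmonic, 1 atm) at B3LYP-D3(BJ)/def2-SVP in the gas phase lowers the barrier, counted from the reactant at its lowest located minimum, by 3.7 kcal/mol.

A separate treatment of the low modes gives a barrier of 37.0 kcal/mol in free energy (low modes after Grimme, 1 atm) above the reactant at its lowest located minimum at ωB97M-V/def2-TZVP//B3LYP-D3(BJ)/def2-SVP in the gas phase. Here too there is a shift: going from electronic energy to free energy (low modes after Grimme, 1 atm) at B3LYP-D3(BJ)/def2-SVP in the gas phase lowers the barrier, counted from the reactant at its lowest located minimum, by 3.4 kcal/mol.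

With the standard state changed, the harmonic treatment gives a barrier of 36.7 kcal/mol in free energy (harmonic, 1 M) above the reactant at its lowest located minimum at ωB97M-V/def2-TZVP//B3LYP-D3(BJ)/def2-SVP in the gas phase. The treatment of low modes then gives a barrier of 37.0 kcal/mol in free energy (low modes after Grimme, 1 M) above the reactant at its lowest located minimum at ωB97M-V/def2-TZVP//B3LYP-D3(BJ)/def2-SVP in the gas phase.

What about the level of theory? Keeping the structures of the saddle point and of the minima on both sides as B3LYP-D3(BJ)/def2-SVP gave them, the barrier in electronic energy above the reactant at its lowest located minimum in the gas phase is 37.3 kcal/mol at B3LYP-D3(BJ)/def2-SVP, 44.6 kcal/mol at PBE0-D3(BJ)/def2-SVP, 42.6 kcal/mol at ωB97X-D/6-311+G(d,p), 42.5 kcal/mol at ωB97X-D/def2-TZVP and 40.4 kcal/mol at ωB97M-V/def2-TZVP.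

Taken one at a time, the shifts start with this one: set against B3LYP-D3(BJ)/def2-SVP, PBE0-D3(BJ)/def2-SVP//B3LYP-D3(BJ)/def2-SVP raises the barrier, counted from the reactant at its lowest located minimum, by 7.3 kcal/mol, both in electronic energy in the gas phase. For the next functional and its larger basis, set against B3LYP-D3(BJ)/def2-SVP, ωB97X-D/6-311+G(d,p)//B3LYP-D3(BJ)/def2-SVP raises the barrier, counted from the reactant at its lowest located minimum, by 5.3 kcal/mol, both in electronic energy in the gas phase. With the same functional and the other basis, set against B3LYP-D3(BJ)/def2-SVP, ωB97X-D/def2-TZVP//B3LYP-D3(BJ)/def2-SVP raises the barrier, counted from the reactant at its lowest located minimum, by 5.2 kcal/mol, both in electronic energy in the gas phase.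

The step has a reaction energy in electronic energy between the minima at the two ends of the path at B3LYP-D3(BJ)/def2-SVP in the gas phase that comes to 11.4 kcal/mol. It also has a reaction energy in electronic energy between the minima at the two ends of the path at ωB97M-V/def2-TZVP//B3LYP-D3(BJ)/def2-SVP in the gas phase that comes to 8.9 kcal/mol.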